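At the reactant end of the path every bond stands as drawn on the left of the reaction `COC[NH2+:9][BH3-:4].C/[N:6]=[CH:7]/CC(F)F>>COC[NH:9][BH2:4].C[NH:6][CH2:7]CC(F)F`. The step drawn here, read from left to right, is a transfer of two hydrogens from an amine borane to an imine. The amine borane carries a positive formal charge on N9 and a negative formal charge on B4, and a single bond joins these two atoms. N9 also holds H9, a second hydrogen and a methoxymethyl group, while B4 holds H4 and two further hydrogens. The imine has a double bond between N6 and C7; N6 bears a methyl group, and C7 bears one hydrogen and a difluoroethyl group.

Two bonds must break, H9-N9 and B4-H4. Two bonds form, H9-N6 and H4-C7. C7-N6 drops to a single bond. Both hydrogens leave neighbouring atoms, N9 and B4, and arrive on neighbouring atoms, N6 and C7. On the right of the reaction, N9 holds one hydrogen and B4 two, and neither carries a formal charge; C7 holds two hydrogens, one of them the former H4. The methoxymethyl group on N9 and the difluoroethyl group on C7 keep their bonds in the drawing. Open are the place of the transition state, its height and the manner in which the bonds at H9 and H4 change relative to one another.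

Unless something else is named, barriers are counted from the complex of the two partners and given in electronic energy, in the gas phase, at B3LYP-D3(BJ)/def2-SVP. The charges are IAO charges and the bond orders are of Wiberg's kind, in the IAO basis. The atoms to look at on the way are H9 and H4. At 26% of the stretch of the path in which the bonds change, the electronic energy at B3LYP-D3(BJ)/def2-SVP in the gas phase is 11.5 kcal/mol above the complex of the two partners, with H9-N6 at 1.57 Å (bond order 0.19), H4-C7 at 1.83 Å (0.11), H9-N9 at 1.07 Å (0.70), B4-H4 at 1.24 Å (0.84).

Where does the transition state lie? The transition state is reached at 44% of the stretch of the path in which the bonds change. How high does it stand? The calculation finds a barrier of 15.5 kcal/mol in electronic energy above the complex of the two partners at B3LYP-D3(BJ)/def2-SVP in the gas phase. The same geometry carries a barrier of 19.6 kcal/mol in electronic energy above the complex of the two partners at ωB97M-V/def2-TZVP//B3LYP-D3(BJ)/def2-SVP in the gas phase. How far have the bonds at H9 and H4 come there? Judged by how far the bond changes have come at the transition state, 36% on average (under 40% early, over 60% late), the transition state is early; the per cent of the stretch says where it lies on the way, which is another measure. And do H9-N6, H4-C7, H9-N9 and B4-H4 differ in their progress at that point? H9-N6, H4-C7, H9-N9 and B4-H4 are about equally far along at the transition state.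

Do H9-N6 and H4-C7 change together along the path, or one after the other? Along the path H9-N6 and H4-C7 change together. And H9-N9 beside H4-C7? Along the path H9-N9 and H4-C7 change together. The path has a single stage.

H9 and H4 are again the atoms to look at. At 49% of the stretch of the path in which the bonds change, the electronic energy at B3LYP-D3(BJ)/def2-SVP in the gas phase is 13.6 kcal/mol above the complex of the two partners, with H9-N6 at 1.22 Å (bond order 0.54), H4-C7 at 1.48 Å (0.40), H9-N9 at 1.36 Å (0.36), B4-H4 at 1.40 Å (0.52). At 49% of that stretch the path is not yet at its end: the energy there lies 37.3 kcal/mol above the minimum at the product end of the path. The calculation gives a reaction energy of -23.7 kcal/mol in electronic energy between the minima at the two ends of the path at B3LYP-D3(BJ)/def2-SVP in the gas phase.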